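`O=C(C[C:6](CC(=O)C(F)(F)F)=[O+:2][O-:9])C(F)(F)F`

Carbon C6 is the centre of this case. It carries two identical arms, each a methylene group leading to a ketone carbonyl whose carbon bears a trifluoromethyl group. C6 is also double-bonded to O2, which has a formal positive charge, and O2 is bonded to O9, which has a formal negative charge.

The step as drawn is `O=C(C[C:6](CC(=O)C(F)(F)F)=[O+:2][O-:9])C(F)(F)F>>O=C(C[C:6]1(CC(=O)C(F)(F)F)[O:2][O:9]1)C(F)(F)F`. Both arms pass through it unchanged as drawn. Reading the two sides against each other, C6-O9 forms and C6-O2 drops to a single bond. The oxygen-oxygen bond remains, and both formal charges are gone on the right-hand side. The product holds a three-membered ring. As drawn, from left to right, this step is a closure of a carbonyl oxide to a dioxirane.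

How high is the saddle point between the two sides? Which number deserves the name of barrier, when one saddle point can be quoted in several kinds of energy? And where does the step end?

As a convention, energies are given in electronic energy at ωB97M-V/def2-TZVP//B3LYP-D3(BJ)/def2-SVP in the gas phase, unless something else is named, and a barrier is counted from the reactant at its lowest located minimum. For the closure at C6, the calculation finds a barrier of 23.3 kcal/mol in electronic energy above the reactant at its lowest located minimum at ωB97M-V/def2-TZVP//B3LYP-D3(BJ)/def2-SVP in the gas phase. This bare electronic number is the starting point for each kind of energy that comes next.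

Zero-point energy is the first term to enter. With it, the saddle point has a barrier of 22.2 kcal/mol in electronic energy with zero-point energy above the reactant at its lowest located minimum at ωB97M-V/def2-TZVP//B3LYP-D3(BJ)/def2-SVP in the gas phase. Thermal terms then lead to the enthalpy, and the step shows a barrier of 22.1 kcal/mol in enthalpy above the reactant at its lowest located minimum at ωB97M-V/def2-TZVP//B3LYP-D3(BJ)/def2-SVP in the gas phase.

The free energy of activation is the difference in Gibbs free energy between the saddle point and the reactant, the quantity that enters the rate expression of transition-state theory. With every mode treated as harmonic, the computed value is a barrier of 21.7 kcal/mol in free energy (harmonic, 1 atm) above the reactant at its lowest located minimum at ωB97M-V/def2-TZVP//B3LYP-D3(BJ)/def2-SVP in the gas phase. Replacing that treatment of the low modes gives a barrier of 22.0 kcal/mol in free energy (low modes after Grimme, 1 atm) above the reactant at its lowest located minimum at ωB97M-V/def2-TZVP//B3LYP-D3(BJ)/def2-SVP in the gas phase.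

The standard state is the remaining choice. For the harmonic treatment, the other standard state brings a barrier of 21.7 kcal/mol in free energy (harmonic, 1 M) above the reactant at its lowest located minimum at ωB97M-V/def2-TZVP//B3LYP-D3(BJ)/def2-SVP in the gas phase. For the low-mode treatment, it brings a barrier of 22.0 kcal/mol in free energy (low modes after Grimme, 1 M) above the reactant at its lowest located minimum at ωB97M-V/def2-TZVP//B3LYP-D3(BJ)/def2-SVP in the gas phase.

The same comparison can also be made at the level used for the geometries. Going from electronic energy to free energy (harmonic, 1 atm) at B3LYP-D3(BJ)/def2-SVP in the gas phase lowers the barrier, counted from the reactant at its lowest located minimum, by 1.6 kcal/mol. Going from electronic energy to free energy (low modes after Grimme, 1 atm) at B3LYP-D3(BJ)/def2-SVP in the gas phase lowers the barrier, counted from the reactant at its lowest located minimum, by 1.3 kcal/mol.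

What remains is the end of the path. The step has a -25.5 kcal/mol reaction energy in electronic energy between the minima at the two ends of the path at ωB97M-V/def2-TZVP//B3LYP-D3(BJ)/def2-SVP in the gas phase. It also has a -20.5 kcal/mol reaction energy in electronic energy between the minima at the two ends of the path at B3LYP-D3(BJ)/def2-SVP in the gas phase.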